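To make and break in `Br[C:4]#[N+:5][O-:7].CC(=O)OC[CH:6]=[C:1](C)C>>CC(=O)OC[C@@H:6]1[C:4](Br)=[N:5][O:7][C:1]1(C)C`: C4-C6 and O7-C1 are the two new bonds, and no pair of atoms joined on the left ends up apart on the right. As drawn, from left to right, this step is a 1,3-dipolar cycloaddition of a nitrile oxide to an alkene.

The left side holds two molecules. One is bromonitrile oxide: C4 carries the bromine and is triple-bonded to N5, N5 has the formal plus charge and is bonded to O7, and O7 has the formal minus charge. The other is an acetate ester: its ester oxygen is attached to a methylene group, that methylene group is attached to C6, C6 has one hydrogen and is double-bonded to C1, and C1 bears two methyl groups. The right side holds one neutral molecule, an isoxazoline, with a five-membered ring made of C6, C4, N5, O7 and C1. The C6-C1 double bond drops to a single bond. C4-N5, drawn triple on the left, is drawn double on the right. C6 is a stereocentre in the product, and the drawing gives it one configuration.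

Reaction energies are differences between the separate, relaxed molecules of the two sides; the comparison is of electronic energies in the gas phase; the two levels differ in how the energy is computed, not in the structures: the geometries are those of B3LYP-D3(BJ)/def2-SVP. From B3LYP/def2-SVP to B3LYP-D3(BJ)/def2-SVP this step's reaction energy goes from -44.5 kcal/mol to -53.1 kcal/mol: the reaction energy shifts by -8.6 kcal/mol. Within the class, over 1,539 counted steps, the shift has its median at -7.3 kcal/mol; -8.8 kcal/mol to -5.9 kcal/mol holds eight of ten; this step is among those counted and lies inside that span. Given a further step of the class, take 7.3 kcal/mol off the value at B3LYP/def2-SVP, and the result estimates that step's reaction energy at B3LYP-D3(BJ)/def2-SVP, usually to within 1.5 kcal/mol, that span's farthest reach from its median; that margin is on the change of level alone. Worked on this step, -44.5 kcal/mol less 7.3 kcal/mol makes -51.8 kcal/mol; the calculation at B3LYP-D3(BJ)/def2-SVP has -53.1 kcal/mol; the difference, 1.3 kcal/mol, is inside the margin.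

How often such an estimate holds was counted on some computed cases of the class; for further cases it may hold less often.

On the same geometries the more reliable ωB97M-V/def2-TZVP gives this step a reaction energy of -60.5 kcal/mol.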